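On the left of `CO/[C:6](=[N:1]\C)[N-:4][N+:7]#[C:8]c1ccc(Cl)cc1>>CO[c:6]1[n:1](C)[c:8](-c2ccc(Cl)cc2)[n:7][n:4]1`, C6 carries a methoxy group and a double bond to N1, and N1 carries a methyl group. C6 also holds N4, the negatively charged nitrogen, and N4 is joined to the positively charged N7. N7 has a triple bond to C8, and C8 carries a chlorophenyl group. N1 and C8 stand at the two ends of this chain, and on the left no bond joins them.

What joins them on the right? C8-N1 is the new bond, and the product holds a five-membered ring of C6, N1, C8, N7 and N4. The step drawn here, read from left to right, is a ring closure of an N-imidoyl nitrile imine to a 4H-1,2,4-triazole.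

Which level supplies the geometries? The saddle point and the minima on both sides were optimised at B3LYP-D3(BJ)/def2-SVP in the gas phase, and every other level here is a single point on those geometries. What follows is electronic energy at B3LYP-D3(BJ)/def2-SVP in the gas phase, with each barrier counted from the reactant at its lowest located minimum, wherever nothing else is named.

What does moving from the geometry's own level to each other level do to the barrier? Begin with a change of basis set alone. Set against B3LYP-D3(BJ)/def2-SVP, B3LYP-D3(BJ)/def2-TZVP//B3LYP-D3(BJ)/def2-SVP moves the barrier, counted from the reactant at its lowest located minimum, by 0.1 kcal/mol: the two values count as about the same; both barriers are in electronic energy in the gas phase.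

Next comes a change of functional, taken with two basis sets. Set against B3LYP-D3(BJ)/def2-SVP, M06-2X/6-31G(d)//B3LYP-D3(BJ)/def2-SVP moves the barrier, counted from the reactant at its lowest located minimum, by 0.7 kcal/mol: the two values count as about the same; both barriers are in electronic energy in the gas phase. Set against B3LYP-D3(BJ)/def2-SVP, M06-2X/def2-TZVP//B3LYP-D3(BJ)/def2-SVP raises the barrier, counted from the reactant at its lowest located minimum, by 1.6 kcal/mol; both barriers are in electronic energy in the gas phase.

Two further functionals remain, each with the basis set of the geometry's own level. Set against B3LYP-D3(BJ)/def2-SVP, PBE0-D3(BJ)/def2-SVP//B3LYP-D3(BJ)/def2-SVP moves the barrier, counted from the reactant at its lowest located minimum, by 0.2 kcal/mol: the two values count as about the same; both barriers are in electronic energy in the gas phase. Set against B3LYP-D3(BJ)/def2-SVP, ωB97X-D/def2-SVP//B3LYP-D3(BJ)/def2-SVP moves the barrier, counted from the reactant at its lowest located minimum, by 0.1 kcal/mol: the two values count as about the same; both barriers are in electronic energy in the gas phase.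

How high is the barrier itself at each level? With the saddle point and the minima on both sides kept as optimised at B3LYP-D3(BJ)/def2-SVP, the barrier in electronic energy above the reactant at its lowest located minimum in the gas phase comes to 5.6 kcal/mol at B3LYP-D3(BJ)/def2-SVP, 5.7 kcal/mol at B3LYP-D3(BJ)/def2-TZVP, 6.3 kcal/mol at M06-2X/6-31G(d), 7.2 kcal/mol at M06-2X/def2-TZVP, 5.8 kcal/mol at PBE0-D3(BJ)/def2-SVP and 5.7 kcal/mol at ωB97X-D/def2-SVP.

And what separates the reactant from the product, level by level? The calculation assigns the step a reaction energy of -51.0 kcal/mol in electronic energy between the reactant and the product, each at its lowest located minimum at B3LYP-D3(BJ)/def2-SVP in the gas phase, and beside it stands a reaction energy of -49.2 kcal/mol in electronic energy between the reactant and the product, each at its lowest located minimum at B3LYP-D3(BJ)/def2-TZVP//B3LYP-D3(BJ)/def2-SVP in the gas phase. Next come a reaction energy of -58.5 kcal/mol in electronic energy between the reactant and the product, each at its lowest located minimum at M06-2X/6-31G(d)//B3LYP-D3(BJ)/def2-SVP in the gas phase and a reaction energy of -55.0 kcal/mol in electronic energy between the reactant and the product, each at its lowest located minimum at M06-2X/def2-TZVP//B3LYP-D3(BJ)/def2-SVP in the gas phase. The remaining two values are a reaction energy of -56.6 kcal/mol in electronic energy between the reactant and the product, each at its lowest located minimum at PBE0-D3(BJ)/def2-SVP//B3LYP-D3(BJ)/def2-SVP in the gas phase and a reaction energy of -59.0 kcal/mol in electronic energy between the reactant and the product, each at its lowest located minimum at ωB97X-D/def2-SVP//B3LYP-D3(BJ)/def2-SVP in the gas phase.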